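Student: When people quote the barrier for this ring losing sulfur dioxide, which number do they mean, and how high is it?

Tutor: Start with the ring as drawn, `C[C@@H:8]1[C:5](c2ccc(Cl)cc2)=[CH:3][CH2:6][S:1]1(=O)=O`. It has five atoms. S1 carries two oxygens and sits between C8 and C6. C8 bears a methyl group and one hydrogen, and C6 is a methylene end. C5, next to C8, carries the chlorophenyl group and is double-bonded to C3.

Now write out the whole step: `C[C@@H:8]1[C:5](c2ccc(Cl)cc2)=[CH:3][CH2:6][S:1]1(=O)=O>>C/[CH:8]=[C:5](/c1ccc(Cl)cc1)[CH:3]=[CH2:6].O=[S:1]=O`. Here C8-S1 and C6-S1 break, and the sulfur leaves with its two oxygens. C8-C5 rises to a double bond, C3-C6 rises to a double bond, and C5-C3 drops to a single bond.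

The step drawn here, read from left to right, is a cheletropic loss of sulfur dioxide from a 3-sulfolene to a diene.

Before any number, consider what the structures suggested to a forecaster who saw no calculation. The forecaster reasoned that the methyl group on C8 would weaken C8-S1 slightly and lower the barrier a little. The forecaster expected the chlorophenyl group to conjugate with the forming diene and trim the barrier somewhat. On the overall energy, the forecaster reasoned that the two lost carbon-sulfur bonds would be offset by the new pi bond and by the gain of a very stable small molecule. It expected the conjugated aryl diene to make the step slightly downhill.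

Now to your question about the number.

Energies are given in electronic energy at ωB97M-V/def2-TZVP//B3LYP-D3(BJ)/def2-SVP in the gas phase, unless something else is named, and a barrier is counted from the reactant at its lowest located minimum.

The climb to the saddle point comes out as a barrier of 38.3 kcal/mol in electronic energy above the reactant at its lowest located minimum at ωB97M-V/def2-TZVP//B3LYP-D3(BJ)/def2-SVP in the gas phase.

The blind forecast of 31.0 kcal/mol for the barrier in electronic energy above the reactant at its lowest located minimum at ωB97M-V/def2-TZVP//B3LYP-D3(BJ)/def2-SVP in the gas phase lies 7.3 kcal/mol under the calculated value.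

Next, keep the same geometries and change only the method, and you will see the number move.

The barrier in electronic energy above the reactant at its lowest located minimum in the gas phase, always with the saddle point and the minima on both sides as optimised at B3LYP-D3(BJ)/def2-SVP, comes to 23.7 kcal/mol at B3LYP-D3(BJ)/def2-SVP, 32.3 kcal/mol at M06-2X/6-311+G(d,p), 34.3 kcal/mol at M06-2X/6-31G(d), 38.4 kcal/mol at ωB97X-D/def2-TZVP and 38.3 kcal/mol at ωB97M-V/def2-TZVP.

Each of these can be set against the geometry's own level.

In electronic energy in the gas phase, the change from B3LYP-D3(BJ)/def2-SVP to M06-2X/6-311+G(d,p)//B3LYP-D3(BJ)/def2-SVP raises the barrier, counted from the reactant at its lowest located minimum, by 8.6 kcal/mol.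

Next, in electronic energy in the gas phase, the change from B3LYP-D3(BJ)/def2-SVP to M06-2X/6-31G(d)//B3LYP-D3(BJ)/def2-SVP raises the barrier, counted from the reactant at its lowest located minimum, by 10.5 kcal/mol.

Finally, in electronic energy in the gas phase, the change from B3LYP-D3(BJ)/def2-SVP to ωB97X-D/def2-TZVP//B3LYP-D3(BJ)/def2-SVP raises the barrier, counted from the reactant at its lowest located minimum, by 14.7 kcal/mol.

That leaves the question of where the step leads.

This step has a reaction energy of 16.1 kcal/mol in electronic energy between the minima at the two ends of the path at ωB97M-V/def2-TZVP//B3LYP-D3(BJ)/def2-SVP in the gas phase.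

The geometry's own level gives a reaction energy of 2.9 kcal/mol in electronic energy between the minima at the two ends of the path at B3LYP-D3(BJ)/def2-SVP in the gas phase.

The calculation finds a reaction energy of 19.7 kcal/mol in electronic energy between the separate, relaxed molecules of the two sides at ωB97M-V/def2-TZVP//B3LYP-D3(BJ)/def2-SVP in the gas phase.

The blind forecast of -4.0 kcal/mol for the reaction energy in electronic energy between the separate, relaxed molecules of the two sides at ωB97M-V/def2-TZVP//B3LYP-D3(BJ)/def2-SVP in the gas phase lies 23.7 kcal/mol under the calculated value.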